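The forecaster could see the reactant `NO[C:7](=O)[CH2:8][CH2:2][CH:4]=O`, the two products `[CH2:2]=[CH2:8]` and `NO[C:7](=O)[CH:4]=O`, and which bonds change. It could see no length, no energy and no bond order of the saddle point.

What do the drawings alone say? C7 carries a carbonyl oxygen and the oxygen that leads on to the amino group. C7 is bonded to C8, C8 to C2, and C2 to the aldehyde carbon C4. In the step C8-C7 breaks, C2-C4 breaks, and C7-C4 forms. C8-C2 rises to a double bond, and these two carbons depart as ethylene. The reacting atoms C7, C8, C2 and C4 make up a ring of four atoms at the transition state.

How high would the barrier be? The forecaster reasoned that a small ring of this kind offers no good orbital pathway for a thermal reaction. It thought that the two acyl carbons would have to overlap across the ring. It judged that neither carbonyl group could do much to stabilise the distorted array. A very high barrier was therefore expected.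

What would the transition state look like? The forecaster pictured C7-C4 and C8-C7 as both partial there, and it expected the forming bond to be the shorter of the two. It reasoned that the migrating aldehyde carbon should already be engaged with C7 for the ethylene fragment to be released. The forecaster judged that reactant-like and product-like bonding would be in balance, so it guessed a central transition state.

Now the calculation, beginning with geometry. The new bond ends as C7-C4 measuring 1.53 Å at the product end of the path, and the optimised saddle point has C7-C4 measuring 1.84 Å at the transition state. On this distance, the forecast of 2.05 Å for C7-C4 came out 0.21 Å too long.

The bond from the ester carbon to the chain starts as C8-C7 measuring 1.51 Å at the reactant end of the path, and the saddle point shows C8-C7 measuring 2.17 Å at the transition state. The forecast of 2.10 Å for C8-C7 came out 0.07 Å too short, which counts as a hit. The third bond of the ring appears as C2-C4 measuring 1.74 Å.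

How far along is each bond? A convention is needed here: bond orders are Wiberg bond orders in the IAO basis and charges are IAO charges, at B3LYP-D3(BJ)/def2-SVP. By that count, C7-C4 stands at 57% of its change in bond order at the transition state, and C8-C7 stands at 75% of its change in bond order. For the bond to the aldehyde carbon, C2-C4 stands at 38% of its change in bond order. Across the set, on average the three forming and breaking bonds stand at 57% of their change in bond order. As to where the saddle point lies on the path, the blind forecast that the transition state would be central holds: the transition state is central.

What does the climb cost? For the energies, the level is ωB97M-V/def2-TZVP//B3LYP-D3(BJ)/def2-SVP in the gas phase and the energies are given in electronic energy, unless something else is named; a barrier is counted from the minimum at the reactant end of the path. The computed path leads over a 92.2 kcal/mol barrier in electronic energy above the minimum at the reactant end of the path at ωB97M-V/def2-TZVP//B3LYP-D3(BJ)/def2-SVP in the gas phase. Against that height, the blind forecast of 68.0 kcal/mol for the barrier in electronic energy above the minimum at the reactant end of the path at ωB97M-V/def2-TZVP//B3LYP-D3(BJ)/def2-SVP in the gas phase came out 24.2 kcal/mol too low.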